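`F[C:3]([CH:5]=[CH2:9])=[CH2:4].O=C1C=C(Cl)C(=O)[CH:2]=[CH:8]1>>O=C1C=C(Cl)C(=O)[C@H:2]2[CH2:4][C:3](F)=[CH:5][CH2:9][C@@H:8]12`

`Cl[C:3]([CH:5]=[CH2:9])=[CH2:4].O=C1C=C(Cl)C(=O)[CH:2]=[CH:8]1>>O=C1C=C(Cl)C(=O)[C@@H:2]2[CH2:4][C:3](Cl)=[CH:5][CH2:9][C@H:8]12`

The pair shown is made of two reactions of a single class: from left to right as drawn, a Diels-Alder reaction each time.

One atom separates these two reactions: the fluoro member carries fluorine on C3, and the chloro member carries chlorine on C3. The left-hand side of each holds two molecules. One is a four-carbon chain with double bonds at C3-C4 and C9-C5. The other is a six-membered ring with two ketone groups, a chlorine on the ring and a double bond at C8-C2. The right-hand side of each holds one molecule, made of two six-membered rings that share C8-C2.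

The bond changes are the same in both members. C9-C8 forms and C4-C2 forms, and these two new bonds close the second ring, made up of C2, C4, C3, C5, C9 and C8. C3-C4 drops to a single bond, C9-C5 drops to a single bond, and C8-C2 drops to a single bond, while C5-C3 rises to a double bond. No link between two atoms is gone outright.

The fluorine or chlorine stands directly on C3 on both sides, an atom whose bonds change. C3 is neither end of a new bond, but it is next to C4, which is one end of C4-C2.

Both reaction energies are defined alike: the difference between the separate, relaxed molecules of the two sides, with the left-hand side subtracted; which member has the lower, that is the more negative, reaction energy is said only for differences above 1.0 kcal/mol; the four reaction energies are computed at B3LYP-D3(BJ)/def2-SVP for the gas phase; the structures of reactants and products were optimised once, at B3LYP-D3(BJ)/def2-SVP, and their harmonic frequencies come from that level too; the conditions behind a free energy are an ideal gas at 1 atm for each molecule, and 298.15 K; where two molecules become one, the free motion of two is traded for vibration in one, and the entropy so lost puts the reaction energy in free energy above the electronic one.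

In electronic energy the fluoro member shows a reaction energy of -43.2 kcal/mol, the chloro member one of -44.3 kcal/mol: a difference of 1.1 kcal/mol, and the chloro member lies lower.

The reaction energies in free energy are -24.4 kcal/mol (the fluoro member) and -25.5 kcal/mol (the chloro member); the two differ by 1.1 kcal/mol, with the chloro member the lower.

The difference, the chloro member's reaction energy less the fluoro member's, is what a formal exchange would cost or give: the chloro member's reaction forwards together with the fluoro member's backwards.

Between electronic energy and free energy the shifts in reaction energy are +18.8 kcal/mol for the fluoro member, +18.8 kcal/mol for the chloro member; the difference is -1.1 kcal/mol both times: unchanged to the tenth.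

For this class the count runs over 3,577 pairs, which draw on 3,821 reactions: the median sizes are 18.9 kcal/mol for the shift of a reaction energy and 0.4 kcal/mol for the change of a difference; in eight pairs out of ten the change stays at 0.8 kcal/mol or less; ranking is possible in electronic energy for 2,301 pairs: in free energy the ranking comes out the same in 2,071, opposite in none, too close to call in 230; that count includes this pair.

Looking ahead to the next pair of this class, take the difference in free energy to be its value in electronic energy: within 0.8 kcal/mol of that value eight times out of ten; the lower member stays the lower in 2,071 of 2,301 pairs that can be ranked; single reaction energies are shifted at least twice as much, 18.9 kcal/mol against 0.4 kcal/mol in the median; what is measured is the change of the kind of energy, not the error of the harmonic treatment.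

The rule holds exactly here: the difference is the same to the tenth at both settings; and the chloro member keeps the lower reaction energy from electronic energy to free energy.

How often such an estimate holds was counted on some computed cases of the class; for further cases it may hold less often.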